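`C[c:4]1o[c:7](C)[c:8](C)[c:5]1N`

Both reactions start from a furan ring that carries an amino group on C5 and methyl groups on C7 and C8, and both turn it into a bicyclic isomer. The methyl member reads `C[c:4]1o[c:7](C)[c:8](C)[c:5]1N>>C[C@@:4]12O[C@:7]1(C)[C:8](C)=[C:5]2N`, the amino member `C[c:7]1o[c:4](N)[c:5](N)[c:8]1C>>C[C:7]12O[C:4]1(N)[C:5](N)=[C:8]2C`. In each case C4 and C7, the two ring carbons joined to the oxygen, become bonded to one another, and the bond C4-C7 forms across the ring. With the oxygen these two carbons then make a three-membered ring, and with C5 and C8 they make a four-membered ring. In the drawn product the double bond of the carbon ring lies between C5 and C8.

The one change is the group on C4. The methyl member starts from `C[c:7]1o[c:4](C)[c:5](N)[c:8]1C` and has a methyl group there. The amino member starts from `C[c:7]1o[c:4](N)[c:5](N)[c:8]1C` and has an amino group there. The varied group thus sits directly on one of the two atoms that gain the new bond, and next to C5, which already bears nitrogen. What does this exchange do to the barrier? How far has the new bond come at each transition state? Where does each step end in energy?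

The energies need a convention: barriers are counted from the minimum at the reactant end of the path; unless something else is named they are given in electronic energy, in the gas phase, at ωB97M-V/def2-TZVP//B3LYP-D3(BJ)/def2-SVP. According to the calculation, from the methyl member to the amino member the barrier in electronic energy above the minimum at the reactant end of the path at ωB97M-V/def2-TZVP//B3LYP-D3(BJ)/def2-SVP in the gas phase goes down by 9.1 kcal/mol, from 96.5 kcal/mol to 87.4 kcal/mol.

The bond to ask about next is C4-C7, one end of which carries the varied group. For this purpose, bond orders are Wiberg bond orders in the IAO basis, at B3LYP-D3(BJ)/def2-SVP. On that measure, the share of its change in bond order that C4-C7 has made at the transition state of the methyl member, 40%, and that at the transition state of the amino member, 40%, are about the same. The position of each saddle point along its own path is classified separately: the transition state of the methyl member is early, whereas the transition state of the amino member is central.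

There remains the product end of the two paths, where the bicyclic skeleton is complete and C4 holds four single bonds. Computed for both isomerisations, the reaction energy in electronic energy between the minima at the two ends of the path at ωB97M-V/def2-TZVP//B3LYP-D3(BJ)/def2-SVP in the gas phase for the methyl member, 55.1 kcal/mol, and that for the amino member, 55.7 kcal/mol, are about the same.

The barriers can also be taken at the level at which the geometries were optimised. There the methyl member has a 97.3 kcal/mol barrier in electronic energy above the minimum at the reactant end of the path at B3LYP-D3(BJ)/def2-SVP in the gas phase for the methyl member. The amino member has an 88.1 kcal/mol barrier in electronic energy above the minimum at the reactant end of the path at B3LYP-D3(BJ)/def2-SVP in the gas phase for the amino member.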